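I begin with what the forecaster had in front of it. It could see the structures, the bonds that change, the level and the medium. It could see no number from the calculation: no energy, no length, no bond order. So I put myself in the same place and look at the drawing.

`O=[C:6]1[C@@H:11]2[CH:10]=[CH:9][C@H:2]([O:1]1)[CH:8]=[C:4]2c1ncco1>>O=[C:6]=[O:1].c1coc(-[c:4]2[cH:11][cH:10][cH:9][cH:2][cH:8]2)n1`

The step drawn here, read from left to right, is a retro-Diels-Alder loss of carbon dioxide from the bicyclic adduct of a 2-pyrone and an alkyne.

I read the left side atom by atom. C6 carries a carbonyl oxygen and is bonded to O1 and to C11. O1 is bonded to C2. So C6 and O1 form a bridge between C11 and C2. Under that bridge lies a six-membered carbon ring: C2, C8, C4, C11, C10, C9. It has two double bonds as drawn, C10-C9 and C4-C8. The oxazolyl group sits on C4.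

Now the right side. The same six carbons form a benzene ring, and the oxazolyl group is still on C4. The bridge has left as carbon dioxide. Two bonds break as drawn: C11-C6 and C2-O1. O1-C6 rises to a double bond. That much I can commit to from the drawing alone.

Next comes the forecaster's reasoning. The forecaster reasoned that a stable linear molecule and a benzene ring would both appear. It concluded that the driving force would be very large. The transition state should then come before the midpoint of the path. Both breaking bonds should be stretched only moderately there. The forecaster thought C11-C6 intrinsically the longer bond. It expected the two lengths to come out close, with C11-C6 a little the longer. The forecaster thought the oxazolyl group on C4 would be conjugated with the developing ring. It expected that group to ease an electron deficiency at C11 and lower the barrier a little, though it probably misplaced that deficiency, which would normally develop at C2, the carbon that loses the oxygen. The forecaster reasoned from this class of extrusion toward a figure for the barrier.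

Now I leave the expectations and turn to the calculation, one item at a time. I begin with the carbon-carbon bond. The optimised path opens with C11-C6 at 1.55 Å at the reactant end of the path and reaches C11-C6 at 1.73 Å at the transition state. The forecast of 2.20 Å for C11-C6 came out 0.47 Å too long.

Then the carbon-oxygen bond. Its path opens with C2-O1 at 1.47 Å at the reactant end of the path and reaches C2-O1 at 1.93 Å at the transition state. The forecast of 2.10 Å for C2-O1 came out 0.17 Å too long.

How high is the climb to that saddle point? What follows is electronic energy at ωB97M-V/def2-TZVP on geometries from B3LYP-D3(BJ)/def2-SVP in the gas phase wherever nothing else is named, with each barrier counted from the reactant at its lowest located minimum. The calculation gives a 19.9 kcal/mol barrier in electronic energy above the reactant at its lowest located minimum at ωB97M-V/def2-TZVP//B3LYP-D3(BJ)/def2-SVP in the gas phase. The blind forecast of 27.0 kcal/mol for the barrier in electronic energy above the reactant at its lowest located minimum at ωB97M-V/def2-TZVP//B3LYP-D3(BJ)/def2-SVP in the gas phase came out 7.1 kcal/mol too high.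

What about the far end of the step? Across the whole step I find a reaction energy in electronic energy between the separate, relaxed molecules of the two sides at ωB97M-V/def2-TZVP//B3LYP-D3(BJ)/def2-SVP in the gas phase that comes to -44.6 kcal/mol.

Back to the saddle point, and to the electrons this time. I need the convention for that: charges are IAO charges and bond orders are Wiberg bond orders in the IAO basis, at B3LYP-D3(BJ)/def2-SVP. I walk around the ring. At C11 the ring bonds show a C11-C10 bond order of 1.10 at the transition state and a C11-C4 bond order of 1.07. At C2 they show a C9-C2 bond order of 1.16 and a C2-C8 bond order of 1.19. The two drawn double bonds show a C10-C9 bond order of 1.72 and a C4-C8 bond order of 1.60. The bridge shows an O1-C6 bond order of 1.39.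

Charges on the bridge come next. For O1 I set a charge of -0.33 e on O1 at the reactant end of the path beside a charge of -0.40 e on O1 at the transition state. For C6 I set a charge of 0.52 e on C6 at the reactant end of the path beside a charge of 0.53 e on C6 at the transition state.

Now the two bonds that break. They stand at a C11-C6 bond order of 0.67 and a C2-O1 bond order of 0.45. C11-C6 has made 26% of its change in bond order. C2-O1 has made 50% of its change in bond order. What is the shape of the path? The path runs in one stage. As for the sequence, along the path C2-O1 changes before C11-C6. The pair shows a synchronicity of 0.69 at the transition state. On average the two breaking bonds stand at 38% of their change in bond order at the transition state. That leaves the position of the saddle point on the path: the blind forecast that the transition state would be early holds: this is an early transition state.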